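`C1[CH:8]=[CH:6][CH:3]=[CH:7]1.CC[CH:2]=[S:4]>>CC[C@@H:2]1[C@H:8]2C[C@H:7]([CH:3]=[CH:6]2)[S:4]1`

`C1[CH:8]=[CH:6][CH:3]=[CH:7]1.C[CH:2]=[S:4]>>C[C@@H:2]1[C@H:8]2C[C@H:7]([CH:3]=[CH:6]2)[S:4]1`

Taken from left to right as drawn, each of the two reactions is a hetero-Diels-Alder reaction of a diene with a thiocarbonyl compound.

One group separates the two structures: the ethyl member carries an ethyl group on C2 of the thiocarbonyl compound, and the methyl member carries a methyl group there. On the left-hand side of each stands the same diene, a five-membered carbon ring with the double bonds C8-C6 and C3-C7 and a methylene carbon linking C8 and C7, beside the thiocarbonyl compound with its double bond C2-S4. On the right-hand side each member has one bridged product. It has two bonds that the left-hand side lacks: C8-C2 forms and C7-S4 forms, closing a six-membered ring of C2, C8, C6, C3, C7 and S4. C8-C6, C3-C7 and C2-S4 each drop to a single bond, and C6-C3 rises to a double bond. In the product the group sits on C2, now a ring carbon bonded to C8 and S4, so on both sides it stands directly on an atom whose bonds change.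

The structures of reactants and products were optimised once, at B3LYP-D3(BJ)/def2-SVP, and their harmonic frequencies come from that level too; one definition serves both members: right-hand side less left-hand side, taken between the separate, relaxed molecules of the two sides; lower means further towards the negative; at 1.0 kcal/mol or less apart, two reaction energies are too close to call; the four reaction energies are computed at B3LYP-D3(BJ)/def2-SVP for the gas phase; a molecule's zero-point-corrected energy takes in, beside the electronic energy, the energy that its harmonic vibrations keep at absolute zero.

For the reaction energy in electronic energy the calculation returns -30.8 kcal/mol for the ethyl member and -29.8 kcal/mol for the methyl member, 1.0 kcal/mol from each other: no lower member is named.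

The ethyl member has a reaction energy of -26.1 kcal/mol in the zero-point-corrected energy, the methyl member one of -24.9 kcal/mol; the difference comes to 1.2 kcal/mol, and the lower value belongs to the ethyl member.

The methyl member's reaction energy less the ethyl member's equals the energy of an exchange on paper, in which the methyl member's reaction runs forwards and the ethyl member's backwards.

The step from electronic energy to the zero-point-corrected energy changes the reaction energy of the ethyl member by +4.7 kcal/mol and that of the methyl member by +4.9 kcal/mol: the difference goes from +1.0 kcal/mol to +1.2 kcal/mol, a change of 0.2 kcal/mol.

Within the class (32 counted pairs from 54 reactions), by size, reaction energies shift by 3.8 kcal/mol in the median and differences change by 0.2 kcal/mol; eight in ten differences change by no more than 0.4 kcal/mol; 26 pairs can be ranked in electronic energy, and in the zero-point-corrected energy the ranking is unchanged in 26, reversed in none and lost, as too close, in none; this pair was itself counted for the class.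

For one more pair from the class, no correction is applied: the difference in electronic energy is taken over in the zero-point-corrected energy, and eight times out of ten that misses by 0.4 kcal/mol or less; the lower member stays the lower in 26 of 26 pairs that can be ranked; single reaction energies are shifted at least twice as much, 3.8 kcal/mol against 0.2 kcal/mol in the median; the counts compare one setting with the other and give no verdict on the harmonic treatment.

Held against that rule, this pair's difference changes by 0.2 kcal/mol, within the rule's 0.4 kcal/mol; the call is too close in electronic energy; in the zero-point-corrected energy the lower reaction energy belongs to the ethyl member.

How often such an estimate holds was counted on some computed cases of the class; for further cases it may hold less often.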